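The bonds to make and to break are read by their labels from this reaction: `C[C:2](/[CH:4]=[N:1]/c1ccc(C(F)(F)F)cc1)=[N+:3]=[N-:8]>>C[c:2]1[cH:4][n:1](-c2ccc(C(F)(F)F)cc2)[n:8][n:3]1`. The step drawn here, read from left to right, is a ring closure of an alpha-diazoimine to a 1,2,3-triazole.

One bond has to be made, N1-N8, and no bond has to be broken outright. The other changes are changes of bond order along the open chain of atoms N1, C4, C2, N3 and N8 in the reactant `C[C:2](/[CH:4]=[N:1]/c1ccc(C(F)(F)F)cc1)=[N+:3]=[N-:8]`. C2 is the diazo carbon: it carries a methyl group, is joined to C4 by a single bond and has a double bond to N3. N3 bears the formal positive charge and has a double bond to N8. N8 is the end atom of the diazo group, bonded to N3 alone and bearing the formal negative charge. C4 is the imine carbon, with one hydrogen and a double bond to N1. N1 carries an aryl group, a phenyl ring with a trifluoromethyl group para to the nitrogen. N1 and N8 are the two ends of the chain, and in the reactant they are not bonded to each other.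

Joining N1 to N8 closes a five-membered ring of C2, C4, N1, N8 and N3 in the product `C[c:2]1[cH:4][n:1](-c2ccc(C(F)(F)F)cc2)[n:8][n:3]1`, and no atom is left with a formal charge. Written with localised bonds, N1-C4 and C2-N3 drop to single bonds and C4-C2 rises to a double bond. N1 now bears the aryl group and two ring bonds, and N8 has N1 and N3 as its ring neighbours.

Gas phase, electronic energies, barriers from the minimum at the reactant end of the path; the geometries come from B3LYP-D3(BJ)/def2-SVP. This step's barrier reads 6.9 kcal/mol at B3LYP-D3(BJ)/def2-SVP and 9.1 kcal/mol at ωB97M-V/def2-TZVP, a move by +2.2 kcal/mol. The class's own record, 31 steps computed alike: a median move of +2.3 kcal/mol, eight of ten from +2.1 kcal/mol to +2.3 kcal/mol: this step lies inside that span. In eight of ten or more of these steps the class's median, added to the barrier at B3LYP-D3(BJ)/def2-SVP, gave the barrier at ωB97M-V/def2-TZVP to within 0.2 kcal/mol: on a next step of the class computed alike allow for that much. On this step itself 6.9 kcal/mol with the median added gives 9.2 kcal/mol, 0.1 kcal/mol from the 9.1 kcal/mol at ωB97M-V/def2-TZVP: within that allowance; without the median added the miss is 2.2 kcal/mol; this step is one of the 31 steps counted.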